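`CC(=O)[C:8]#[N+:3][O-:5].C/[CH:1]=[N:2]/C`

Which bonds change when this nitrile oxide adds to this imine, and how high is the barrier of the step?

The ring to start from holds the five reacting atoms at the saddle point, C8, N3, O5, C1 and N2, and they carry these labels in the reaction as drawn: `CC(=O)[C:8]#[N+:3][O-:5].C/[CH:1]=[N:2]/C>>CC(=O)[C:8]1=[N:3][O:5][C@H:1](C)[N:2]1C`. The step drawn here, read from left to right, is a 1,3-dipolar cycloaddition of a nitrile oxide to an imine.

The nitrile oxide is `CC(=O)[C:8]#[N+:3][O-:5]`. Its three reacting atoms form the chain C8, N3, O5. C8 and N3 share a triple bond. N3 carries a formal positive charge, and O5 carries a formal negative charge and is bonded to N3 alone. C8 bears an acetyl group, attached through its carbonyl carbon. The imine is `C/[CH:1]=[N:2]/C`. Its two reacting atoms, C1 and N2, are joined by a double bond. C1 bears a methyl group and a hydrogen, and N2 bears a methyl group. The imine has no formal charges.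

Two bonds form: C8-N2 joins the carbon end of the chain to the imine nitrogen, and O5-C1 joins the oxygen end of the chain to the imine carbon. C8-N3 drops to a double bond, and N2-C1 drops to a single bond. N3-O5 is drawn as a single bond on both sides of the arrow.

The product, `CC(=O)[C:8]1=[N:3][O:5][C@H:1](C)[N:2]1C`, has a new ring of five atoms and no formal charges. In that ring, C8 bears the acetyl group and N2 bears its methyl group. C1 bears its methyl group and hydrogen and is a stereocentre, drawn with one configuration.

Both barriers count from the separated molecules, at B3LYP-D3(BJ)/def2-SVP, with geometries and harmonic frequencies of that level, as ideal gases at 298.15 K and 1 atm each; in this class two molecules meet at the saddle point. From electronic to Gibbs free energy a barrier adds three changes: zero-point energy, thermal enthalpy, and entropy times minus the temperature. This reaction's barrier: 4.3 kcal/mol in electronic energy, 17.8 kcal/mol in free energy; the correction is +13.5 kcal/mol. Two molecules become one unit at the saddle point, so free motion turns into vibration: the entropy term alone comes to +13.1 kcal/mol. 57 reactions of the class are counted: their median correction is +13.4 kcal/mol, and four of five run from +11.7 kcal/mol to +14.5 kcal/mol; here it lies inside that range. What to try on a further reaction of the class: add 13.4 kcal/mol, allow a margin of 1.7 kcal/mol; at least four cases in five stayed inside that. 4.3 kcal/mol plus 13.4 kcal/mol makes 17.7 kcal/mol; computed: 17.8 kcal/mol; the gap, 0.1 kcal/mol, lies inside the margin.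

How often such an estimate holds was counted on some computed cases of the class; for further cases it may hold less often.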